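`Fc1ccc([C:3]#[N+:5][O-:9])cc1.C[C:7]#[C:4]CO`

Before any energy, I read the groups around the reacting atoms. The nitrile oxide carbon C3 carries a para-fluorophenyl ring, and the alkyne has a methyl group on C7 and a hydroxymethyl group on C4. The reaction as drawn is `Fc1ccc([C:3]#[N+:5][O-:9])cc1.C[C:7]#[C:4]CO>>C[c:7]1[o:9][n:5][c:3](-c2ccc(F)cc2)[c:4]1CO`.

In the first partner the reacting chain runs C3, N5, O9. A triple bond ties C3 to N5, N5 bears the formal plus charge, and O9 bears the formal minus charge. The two ends of that chain are therefore a carbon and an oxygen. In the second partner the two ends of the triple bond are C4 and C7, and neither carries a hydrogen. The hydroxyl group stands one carbon away from C4, and the drawing leaves it untouched in the product, along with the fluorine on the aryl ring.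

What has to happen can be read from the product, an isoxazole. Its ring has five atoms: C3, N5, O9, C7 and C4. End meets end here: C3 takes C4 as a new neighbour, and O9 takes C7. So C3-C4 forms and O9-C7 forms, both in the same step, and no atom leaves. The aryl ring ends up on C3, beside C4 with its hydroxymethyl group. The methyl group ends up on C7, beside the ring oxygen O9. The ring nitrogen N5 stands between O9 and C3 and carries no group. C3-N5 and C4-C7, each drawn triple in its partner, stand as ring bonds in the product. At the transition state the reacting atoms form a ring of five atoms.

How high is the barrier to this ring closure?

Each number in a solvent rests on single points at the gas-phase geometries, in electronic energy at B3LYP-D3(BJ)/def2-SVP, and is set against the gas phase; the barrier is counted from the complex of the two partners; up to 0.5 kcal/mol counts as about the same. For this ring closure the calculation finds a barrier of 18.2 kcal/mol in the gas phase. In acetonitrile the conductor-like model raises the barrier by 0.5 kcal/mol and SMD raises it by 0.7 kcal/mol: the first counts as about the same as in the gas phase. In toluene the conductor-like model raises the barrier by 0.3 kcal/mol and SMD raises it by 0.7 kcal/mol: the first counts as about the same as in the gas phase. Acetonitrile and toluene leave the barrier about where the other does, 0.2 kcal/mol apart, both in the conductor-like model. By charge is meant the IAO charge. The labelled atoms are C3, N5 and O9 of the nitrile oxide and C4 and C7 of the alkyne: C3-C4 and O9-C7 are the new bonds, and N5-O9, C3-N5 and C4-C7 go down in bond order. Signs aside, the labelled atoms bear 0.13 e less charge at the transition state than at the reactant end of the path. In every 100 steps computed alike whose labelled atoms bear over 0.10 e less charge, signs aside, at the transition state, acetonitrile in the conductor-like model lowers the barrier in 31, raises it in 33 and leaves it about the same in 36: this step belongs to the 36 with about the same barrier; in SMD acetonitrile raises this step's barrier.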